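The substrate and the bromomethane, as drawn: `COC(=O)c1c(n2c(c1C(=O)OC)ccc[n:2]2)C(c1ccc(cc1)Cl)=O.[CH3:9][Br:6]>>c1cc[n+:2]([CH3:9])n2c1c(C(=O)OC)c(C(=O)OC)c2C(=O)c1ccc(cc1)Cl.[Br-:6]`. The substrate has a six-membered ring fused to a five-membered ring, and the atom at the fusion that joins them to the second ring is a nitrogen. N2 has that fusion nitrogen on one side and a ring carbon bearing hydrogen on the other. The fusion nitrogen is bonded to the carbon that carries a carbonyl with a chlorophenyl ring, and two methyl ester groups stand on the next two carbons of the five-membered ring. On the other partner, C9 carries three hydrogens and Br6. In the product, N2 carries C9 and a positive formal charge, and Br6 stands alone as bromide. The new bond is N2-C9, and C9-Br6 is lost.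

The step is a substitution of halide by a pyridine-type nitrogen.

How high is the barrier of this step, and what happens to that figure when the kind of energy or the zero is changed? For the numbers, the measure is gas-phase electronic energy, from the isolated molecules, where nothing else is named. The neural network potential OrbMol v2 provided both geometries and energies.

In the calculation the step carries a barrier of 37.7 kcal/mol, in electronic energy, above the separated molecules. The next kind of energy on hand is free energy, with the soft vibrations treated after Grimme: the entropy of each vibration is placed between that of a harmonic oscillator and that of a free rotor, the softer the vibration the closer to the rotor, while zero-point energy and enthalpy stay harmonic. In free energy (1 atm, 298 K, low modes treated after Grimme), the barrier from the separate molecules lies 13.0 kcal/mol higher than in electronic energy. On that scale this step carries a barrier of 50.7 kcal/mol, in free energy, above the separate molecules. One starting conformer stands behind the barrier.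

The saddle point is the same one in each of these figures. From where is the barrier counted: from the two molecules apart, or from the pair that they form? The electronic barrier is 4.6 kcal/mol higher from the complex of both partners than from the separated molecules. The electronic figure for the pair comes to a barrier of 42.3 kcal/mol, in electronic energy, above the partners' complex. The free-energy figure for the pair comes to a barrier of 44.2 kcal/mol, in free energy, above the partners' complex. The potential approximates ωB97M-V/def2-TZVPD.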